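Which bonds have to be made and broken in `CC/[C:2](=[CH:6]/[CH:5]=[N:9]/C)[O:1][SiH:4](C)C>>CC[C:2](/[CH:6]=[CH:5]\[N:9](C)[SiH:4](C)C)=[O:1]`, and where does this step stand in its class? The bond N9-Si4 has to be made, and the bond O1-Si4 has to be broken. As drawn, from left to right, this step is a 1,5-shift of a silyl group from oxygen to nitrogen.

The reactant `CC/[C:2](=[CH:6]/[CH:5]=[N:9]/C)[O:1][SiH:4](C)C` is an open chain. C2 carries an ethyl group and O1, and it has a double bond to C6. C6 bears one hydrogen and is joined by a single bond to C5, which bears one hydrogen and has a double bond to N9. N9 carries a methyl group. O1 is bonded to C2 and Si4, and Si4 carries one hydrogen and two methyl groups. As drawn, O1 and C5 stand on the same side of the C2-C6 double bond, and the methyl group on N9 stands on the side away from C6. The product is `CC[C:2](=[O:1])/[CH:6]=[CH:5]\[N:9](C)[SiH:4](C)C`, a ketone at C2, with O1 bonded to C2 alone and N9 bonded to C5, its methyl group and Si4. C2-O1 rises to a double bond and C6-C2 drops to a single bond. C5-C6 rises to a double bond and N9-C5 drops to a single bond. As drawn, C2 and N9 stand on the same side of the new C5-C6 double bond.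

One set of geometries, optimised at B3LYP-D3(BJ)/def2-SVP, serves both levels; the comparison is of electronic energies in the gas phase; each reaction energy is taken between the reactant and the product, each at its lowest located minimum. For this step the calculation gives a reaction energy of -1.5 kcal/mol at B3LYP-D3(BJ)/def2-SVP and of -0.1 kcal/mol at B3LYP-D3(BJ)/def2-TZVP; the shift is +1.4 kcal/mol. Among the 38 steps counted for this class, the median shift is +1.5 kcal/mol and eight of ten fall between +1.1 kcal/mol and +2.2 kcal/mol; this step is not among those counted; it lies inside that span. With a further step of this class in hand, the estimate of the reaction energy at B3LYP-D3(BJ)/def2-TZVP is the value at B3LYP-D3(BJ)/def2-SVP plus 1.5 kcal/mol, with a margin of 0.7 kcal/mol, as far as that span reaches from the median; such a margin covers the move from one level to the other and says nothing of the error left at the second. Worked on this step, -1.5 kcal/mol plus 1.5 kcal/mol makes 0.0 kcal/mol; the value computed at B3LYP-D3(BJ)/def2-TZVP is -0.1 kcal/mol; the difference, 0.1 kcal/mol, is inside the margin; taken over unchanged, the value at B3LYP-D3(BJ)/def2-SVP would lie 1.4 kcal/mol from the one at B3LYP-D3(BJ)/def2-TZVP.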